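The bonds to be made and broken can be read off the drawn reaction, `CCC[C:1]#[N+:4][CH-:8]/[C:9](C)=[N:7]/C1CC1>>CCC[c:1]1[n:4][cH:8][c:9](C)[n:7]1C1CC1`. C1-N7 is the one bond that forms, and no bond breaks. C1 carries the propyl chain and is joined to N4 by a triple bond; N4 bears the positive formal charge and its neighbour C8 the negative one. N7 carries the cyclopropyl group and is joined by a double bond to C9, which bears the methyl group. Joining N7 to C1 closes a five-membered ring of C1, N4, C8, C9 and N7. As drawn, from left to right, this step is a ring closure of a C-imidoyl nitrile ylide to an imidazole. How high is the saddle point between these two structures? How far does that figure move from one kind of energy to the next, and from one level of theory to the next? And what energy separates the two ends of the path?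

A barrier needs a convention. The setting, unless another is named: electronic energy, ωB97M-V/def2-TZVP//B3LYP-D3(BJ)/def2-SVP, the gas phase, with a barrier measured from the reactant at its lowest located minimum. For this saddle point the calculation finds a barrier of 1.2 kcal/mol in electronic energy above the reactant at its lowest located minimum at ωB97M-V/def2-TZVP//B3LYP-D3(BJ)/def2-SVP in the gas phase. With zero-point energy the step has a barrier of 0.9 kcal/mol in electronic energy with zero-point energy above the reactant at its lowest located minimum at ωB97M-V/def2-TZVP//B3LYP-D3(BJ)/def2-SVP in the gas phase. Enthalpy brings a barrier of 0.4 kcal/mol in enthalpy above the reactant at its lowest located minimum at ωB97M-V/def2-TZVP//B3LYP-D3(BJ)/def2-SVP in the gas phase. The harmonic free energy comes to a barrier of 1.7 kcal/mol in free energy (harmonic, 1 atm) above the reactant at its lowest located minimum at ωB97M-V/def2-TZVP//B3LYP-D3(BJ)/def2-SVP in the gas phase. Set against the bare electronic energy, the barrier, counted from the reactant at its lowest located minimum, moves by 0.5 kcal/mol when free energy (harmonic, 1 atm) takes the place of electronic energy at B3LYP-D3(BJ)/def2-SVP in the gas phase: the two values count as about the same. The treatment of low modes after Grimme gives each vibration an entropy between that of a harmonic oscillator and that of a free rotor, nearer the rotor the softer the vibration, while zero-point energy and enthalpy stay harmonic. This treatment yields a barrier of 1.4 kcal/mol in free energy (low modes after Grimme, 1 atm) above the reactant at its lowest located minimum at ωB97M-V/def2-TZVP//B3LYP-D3(BJ)/def2-SVP in the gas phase. Set against the bare electronic energy once again, the barrier, counted from the reactant at its lowest located minimum, moves by 0.2 kcal/mol when free energy (low modes after Grimme, 1 atm) takes the place of electronic energy at B3LYP-D3(BJ)/def2-SVP in the gas phase: the two values count as about the same. With the standard state changed, the harmonic treatment yields a barrier of 1.7 kcal/mol in free energy (harmonic, 1 M) above the reactant at its lowest located minimum at ωB97M-V/def2-TZVP//B3LYP-D3(BJ)/def2-SVP in the gas phase. In that standard state the treatment after Grimme gives a barrier of 1.4 kcal/mol in free energy (low modes after Grimme, 1 M) above the reactant at its lowest located minimum at ωB97M-V/def2-TZVP//B3LYP-D3(BJ)/def2-SVP in the gas phase.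

The geometries can also be kept while the level of theory is exchanged. One set of structures, the saddle point and the minima on both sides as optimised at B3LYP-D3(BJ)/def2-SVP, gives a barrier in electronic energy above the reactant at its lowest located minimum in the gas phase of 2.4 kcal/mol at B3LYP-D3(BJ)/def2-SVP, 3.6 kcal/mol at B3LYP/6-31G(d), 2.4 kcal/mol at B3LYP-D3(BJ)/def2-TZVP, 2.4 kcal/mol at M06-2X/6-311+G(d,p) and 1.2 kcal/mol at ωB97M-V/def2-TZVP. Taking each level in turn, with B3LYP-D3(BJ)/def2-SVP as the reference, B3LYP/6-31G(d)//B3LYP-D3(BJ)/def2-SVP gives a barrier, counted from the reactant at its lowest located minimum, that is 1.2 kcal/mol higher, in electronic energy in the gas phase. The larger basis set of the same functional comes next: from B3LYP-D3(BJ)/def2-SVP to B3LYP-D3(BJ)/def2-TZVP//B3LYP-D3(BJ)/def2-SVP the barrier, counted from the reactant at its lowest located minimum, moves by 0.0 kcal/mol: the two values count as about the same; both barriers are in electronic energy in the gas phase. For the remaining functional, from B3LYP-D3(BJ)/def2-SVP to M06-2X/6-311+G(d,p)//B3LYP-D3(BJ)/def2-SVP the barrier, counted from the reactant at its lowest located minimum, moves by 0.0 kcal/mol: the two values count as about the same; both barriers are in electronic energy in the gas phase.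

Where does the step lead? The ring closure has a reaction energy of -64.3 kcal/mol in electronic energy between the minima at the two ends of the path at ωB97M-V/def2-TZVP//B3LYP-D3(BJ)/def2-SVP in the gas phase. It also has a reaction energy of -55.9 kcal/mol in electronic energy between the minima at the two ends of the path at B3LYP-D3(BJ)/def2-SVP in the gas phase.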